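A chemist with only a drawing still has plenty to go on. The forecaster saw the two structures and the bonds that change, and it saw no number from any calculation. The reaction on the page is `C[Si](C)(C)[c:7]1c(=O)o[cH:1][cH:2][cH:3]1.FC(F)[C:8]#[CH:9]>>C[Si](C)(C)[C@@:7]12C(=O)O[C@@H:1]([CH:2]=[CH:3]1)[CH:9]=[C:8]2C(F)F`. The step drawn here, read from left to right, is a Diels-Alder reaction of a 2-pyrone with an alkyne. Here partner A is `C[Si](C)(C)[c:7]1[cH:3][cH:2][cH:1]oc1=O`, which bears C1, C2, C3 and C7, and partner B is `[CH:9]#[C:8]C(F)F`, which bears C8 and C9.

Partner A is a ring of six atoms, five carbons and one oxygen, with a carbonyl group on one of the carbons. The trimethylsilyl group stands on C7, right beside that carbonyl, and C1 is the ring carbon bonded to the ring oxygen. Partner B is a terminal alkyne: C9 carries the hydrogen and C8 carries the difluoromethyl group. Two bonds form, C7-C8 and C1-C9, and in the drawn product C7 and C1 are joined by three bridges of two atoms each.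

The forecaster reasoned that the ring would give up part of its ring stabilisation on the way to the transition state. It reasoned that an alkyne would be a sluggish partner. The forecaster judged that the difluoromethyl group would activate the triple bond only weakly. It thought the ring itself electron-poor, and it judged the electronic match mediocre. All of this should push the barrier up.

For the bonds, the forecaster mistook C1 for the more nucleophilic end of the diene, which in this pyrone is C7. It expected C9 to be the better electrophilic site, with the difluoromethyl group pulling electron density toward C8. The forecaster expected the substituents on C7 and C8 to hold that bond back. It expected C1-C9 to be clearly shorter than C7-C8 at the transition state. The forecaster judged the transition state to be central, with the new bonds moderately developed.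

Now to the calculation, and to the climb. For the energies, energies are given in electronic energy at ωB97M-V/def2-TZVP//B3LYP-D3(BJ)/def2-SVP in the gas phase, unless something else is named, and a barrier is counted from the separated molecules. First comes a 16.1 kcal/mol barrier in electronic energy above the separated molecules at B3LYP-D3(BJ)/def2-SVP in the gas phase. Next comes a 22.0 kcal/mol barrier in electronic energy above the separated molecules at ωB97M-V/def2-TZVP//B3LYP-D3(BJ)/def2-SVP in the gas phase. The blind forecast of 27.0 kcal/mol for the barrier in electronic energy above the separated molecules at ωB97M-V/def2-TZVP//B3LYP-D3(BJ)/def2-SVP in the gas phase came out 5.0 kcal/mol too high. Across the whole step the calculation gives a reaction energy of -39.4 kcal/mol in electronic energy between the separate, relaxed molecules of the two sides at ωB97M-V/def2-TZVP//B3LYP-D3(BJ)/def2-SVP in the gas phase.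

How is the climb paid for? Each partner pays a price in distortion on the way up. The electronic distortion energy of partner B at B3LYP-D3(BJ)/def2-SVP in the gas phase, 15.8 kcal/mol, is smaller than that of partner A, 19.8 kcal/mol. Against that stands an electronic interaction energy of -19.4 kcal/mol between the two distorted partners at the transition state at B3LYP-D3(BJ)/def2-SVP in the gas phase.

The frontier orbitals come next. Partner A has the HOMO of partner A at -6.6 eV at B3LYP-D3(BJ)/def2-SVP and the LUMO of partner A at -1.9 eV at B3LYP-D3(BJ)/def2-SVP. Partner B has the HOMO of partner B at -8.5 eV at B3LYP-D3(BJ)/def2-SVP and the LUMO of partner B at -0.1 eV at B3LYP-D3(BJ)/def2-SVP. Set across the pair, the gap from the HOMO of partner A to the LUMO of partner B at B3LYP-D3(BJ)/def2-SVP, 6.5 eV, and the gap from the HOMO of partner B to the LUMO of partner A at B3LYP-D3(BJ)/def2-SVP, 6.6 eV, are about the same.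

Now the two new bonds themselves. The optimised structure has a C7-C8 distance of 2.43 Å at the transition state. The forecast of 2.60 Å for C7-C8 came out 0.17 Å too long. The second new bond shows a C1-C9 distance of 2.09 Å. The forecast of 2.20 Å for C1-C9 came out 0.11 Å too long, which counts as a hit. For scale, those two bonds then settle at a C7-C8 distance of 1.54 Å at the product end of the path and a C1-C9 distance of 1.52 Å.

The last question is how far the whole rearrangement has come at the top of the climb. Here by bond order is meant the Wiberg bond order in the IAO basis, by charge the IAO charge, at B3LYP-D3(BJ)/def2-SVP. The two new bonds carry a bond order of 0.26 for C7-C8 at the transition state and a bond order of 0.40 for C1-C9. The ring bonds show a bond order of 1.46 for C3-C2, a bond order of 1.40 for C7-C3 and a bond order of 1.34 for C2-C1. The old triple bond shows a bond order of 2.44 for C8-C9. Counted as progress, C7-C8 stands at 27% of its change in bond order, and C1-C9 stands at 40% of its change in bond order. The two forming bonds have made 33% of their change in bond order on average. For the pair of new bonds the calculation gives a synchronicity of 0.81 at the transition state. Between the partners, partner A has given up 0.05 e of charge at the transition state, and partner B has taken up 0.05 e of charge at the transition state. Along the path the bonds change in one stage. The blind forecast that the transition state would be central does not hold: the transition state is early.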